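The same two molecules stand at the start of both paths. In `CC(C)(C=O)[C:7]#[CH:1]`, a triple bond joins C7 and C1. C1 is the terminal carbon and carries one hydrogen; C7 is joined to a carbon that bears two methyl groups and an aldehyde group. In `C[S:9][OH:5]`, sulfur S9 carries a methyl group and is bonded to O5, and O5 carries H5. What differs between the paths is which end of the triple bond receives sulfur and which receives the hydrogen. One path is drawn as `CC(C)(C=O)[C:7]#[CH:1].C[S:9][OH:5]>>CC(C)(C=O)/[CH:7]=[CH:1]/[S@@:9](C)=[O:5]`. Here C1-S9 forms, C7-H5 forms and O5-H5 breaks. The rival is drawn as `CC(C)(C=O)[C:7]#[CH:1].C[S:9][OH:5]>>CC(C)(C=O)[C:7](=[CH2:1])[S@@:9](C)=[O:5]`. Here C7-S9 forms, C1-H5 forms and O5-H5 breaks. On each path two bonds form and one breaks. In both products sulfur carries its methyl group and a doubly bonded oxygen, and the triple bond has become a double bond.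

What has to be known before anything can be said about this fork? How far apart are the reacting atoms at each transition state? What barrier does each path have? Can one path be named over the other at all? And how do the two products compare in energy?

Geometry comes before energy, and one definition comes before any talk of progress: by bond order is meant the Wiberg bond order in the IAO basis, at B3LYP-D3(BJ)/def2-SVP. Take the path that brings sulfur to C1, where the optimised structure has 1.49 Å for C7-H5 and 2.31 Å for C1-S9 and 1.14 Å for O5-H5 at the transition state of the sulfur at less substituted carbon path. The rival brings sulfur to C7, and there the calculation has 1.44 Å for C1-H5 and 2.40 Å for C7-S9 and 1.16 Å for O5-H5 at the transition state of the sulfur at more substituted carbon path. Lengths say nothing yet about energy, and energy is the next thing to ask about.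

What follows is electronic energy at ωB97M-V/def2-TZVP on geometries from B3LYP-D3(BJ)/def2-SVP in the gas phase, with each barrier counted from the separated molecules, wherever nothing else is named. How high is each barrier? Set side by side in the calculation, the barrier in electronic energy above the separated molecules at ωB97M-V/def2-TZVP//B3LYP-D3(BJ)/def2-SVP in the gas phase on the sulfur at more substituted carbon path, 12.8 kcal/mol, and that on the sulfur at less substituted carbon path, 13.4 kcal/mol, are about the same. How wide is the gap between them? The barrier in electronic energy above the separated molecules at ωB97M-V/def2-TZVP//B3LYP-D3(BJ)/def2-SVP in the gas phase of the sulfur at less substituted carbon path and that of the sulfur at more substituted carbon path lie 0.6 kcal/mol apart, which counts as about the same. Can a verdict be drawn from that? The sulfur at more substituted carbon path and the sulfur at less substituted carbon path lie too close to name a winner.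

The products are the next thing to check: they are two isomers, with sulfur on C1 in one and on C7 in the other. What energy does each reaction show? The reaction energy in electronic energy between the separate, relaxed molecules of the two sides at ωB97M-V/def2-TZVP//B3LYP-D3(BJ)/def2-SVP in the gas phase on the sulfur at more substituted carbon path, -30.2 kcal/mol, and that on the sulfur at less substituted carbon path, -31.2 kcal/mol, are about the same.

That leaves the transition states themselves. On each path the hydrogen passes from oxygen to carbon, and a sceptic wants to see both of its bonds. Does the hydrogen leave O5 ahead of its arrival on carbon, on either path? O5-H5 and C7-H5 are about equally far along at the transition state of the sulfur at less substituted carbon path. Next, at the transition state of the sulfur at more substituted carbon path, O5-H5 and C1-H5 are about equally far along.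

What of all three changing bonds as a group? Do they keep pace with one another in the same way on both paths? The synchronicity at the transition state of the sulfur at more substituted carbon path, 0.95, is larger than that at the transition state of the sulfur at less substituted carbon path, 0.88. One further check sets the two saddle points beside each other: the two paths are about the same in the O5-H5 distance and the mean share of their change in bond order that the three forming and breaking bonds have made, all at the transition state.

The last question is how each barrier reads at the level that supplied the geometries. Computed that way, the barrier in electronic energy above the separated molecules at B3LYP-D3(BJ)/def2-SVP in the gas phase on the sulfur at less substituted carbon path, 7.7 kcal/mol, is higher than that on the sulfur at more substituted carbon path, 6.2 kcal/mol.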